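Reaction as drawn, for later me: `O=c1o[cH:3][cH:6][cH:4][cH:2]1.C[C:1](C)=[CH:9]C#N>>C[C:1]1(C)[C@H:2]2C(=O)O[C@H:3]([CH:6]=[CH:4]2)[C@@H:9]1C#N`.

Start with what sits on the labelled carbons. The ring partner is a six-membered ring holding one oxygen, with a carbonyl carbon next to that oxygen. C3 is bonded to the ring oxygen and C2 to the carbonyl carbon, so the two ends of the carbon chain C3, C6, C4, C2 both touch the ester group, one on its oxygen side and one on its carbonyl side. C6 and C4 stand in the middle of that chain, and all four chain carbons carry one hydrogen each and no other substituent. The other partner is a nitrile: C1 carries two methyl groups and no hydrogen, C9 carries one hydrogen and the cyano group, and C1 and C9 are joined by a double bond.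

Now the connections in the product. C1 is bonded to C2, and C9 is bonded to C3. So the dimethyl carbon ends up next to the carbon that holds the carbonyl, and the cyano-bearing carbon ends up next to the carbon that holds the ring oxygen. Two bonds form in this step, C2-C1 and C3-C9, and the product holds every atom of both partners. It contains a new carbocycle of six atoms: C1, C2, C4, C6, C3 and C9. The ester group stays whole and spans C2 and C3 as a two-atom bridge; C4 and C6 make up another two-atom bridge, and C1 and C9 the remaining one. C1 has four carbon neighbours in the product: the two methyl carbons, C2 and C9. C2, C3 and C9 are drawn there with a defined configuration.

No structure was relaxed in a solvent: each number there rests on single points at the gas-phase geometries and is set against the gas phase; energies are electronic, at B3LYP-D3(BJ)/def2-SVP, the barrier counted from the complex of the two partners; 0.5 kcal/mol or less counts as about the same.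

For this step the calculation gives a barrier of 29.5 kcal/mol in the gas phase.

The cyano group stays on C9 on both sides of the step.

In the conductor-like model acetonitrile lowers the barrier by 1.8 kcal/mol and toluene lowers it by 1.0 kcal/mol.

In SMD acetonitrile lowers the barrier by 2.0 kcal/mol and toluene lowers it by 0.9 kcal/mol.

The two methyl groups stay on C1 on both sides of the step.

Which of the two continuum models is used, the conductor-like one or SMD, moves the barrier by no more than 0.5 kcal/mol for either solvent.

By charge is meant the IAO charge.

The labelled atoms are the two alkene carbons C1 and C9 and the four ring carbons C2, C3, C4 and C6; C2-C1 and C3-C9 form, C4-C6 rises to a double bond, and C2-C4, C6-C3 and C1-C9 each drop to a single bond.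

At the transition state the labelled atoms bear about as much charge, signs aside, as at the reactant end of the path.

Of every 100 steps computed alike whose labelled atoms bear about as much charge, signs aside, at the transition state, acetonitrile in the conductor-like model lowers the barrier in 51, leaves it about the same in 33 and raises it in 16: this step is one of the 51 with the lower barrier; in SMD acetonitrile lowers this step's barrier.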